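`O=c1o[c:9](-c2ccccc2)[cH:2][cH:8][cH:4]1.OC[C:3]#[CH:1]>>O=C1O[C@:9]2(c3ccccc3)[CH:2]=[CH:8][C@H:4]1[CH:1]=[C:3]2CO`

`O=c1o[c:9](-c2ccccc2)[cH:2][cH:8][cH:4]1.Cl[C:3]#[CH:1]>>O=C1O[C@@:9]2(c3ccccc3)[CH:2]=[CH:8][C@@H:4]1[CH:1]=[C:3]2Cl`

Each of the two reactions drawn here, read from left to right, is a Diels-Alder reaction of a 2-pyrone with an alkyne.

The same pyrone stands in the hydroxymethyl member and the chloro member. It is a six-membered ring of five carbons and one oxygen, with a carbonyl carbon on one side of the ring oxygen and a phenyl-bearing carbon on the other. That phenyl-bearing carbon is C9; going round the ring from it come C2, C8 and C4, and C4 is joined to the carbonyl carbon. Each partner is an alkyne with the triple bond C1-C3, and C1 carries a hydrogen at the open end.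

In both reactions two new bonds form: C4-C1 and C9-C3. Nothing is broken as drawn. Within the pyrone, C4-C8 drops to a single bond, C2-C9 drops to a single bond, and C8-C2 rises to a double bond. C1-C3 goes from a triple bond to a double bond.

The one change sits on C3. In the hydroxymethyl member C3 carries a hydroxymethyl group, and in the chloro member it carries a chlorine atom. Either way the group is attached directly to an atom that gains a bond, and in the product it stands on the carbon next to C9.

Each product is a bridged bicycle with C9 and C4 as bridgeheads. Three bridges of two atoms link them: the ring oxygen with the carbonyl carbon, the double bond C8-C2, and the double bond C1-C3.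

Each structure is the one optimised at B3LYP-D3(BJ)/def2-SVP, whatever the level of its energy; gaps of 1.0 kcal/mol or less are left uncalled; the numbers compared are electronic energies in the gas phase; for either member a barrier is the height above the separated molecules.

At B3LYP-D3(BJ)/def2-SVP, the hydroxymethyl member has a barrier of 17.9 kcal/mol and the chloro member one of 18.6 kcal/mol; at 0.7 kcal/mol apart the two are too close to call.

The hydroxymethyl member comes to a barrier of 22.0 kcal/mol at ωB97M-V/def2-TZVP, the chloro member to one of 23.4 kcal/mol; the hydroxymethyl member's is the lower by 1.4 kcal/mol.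

The change from B3LYP-D3(BJ)/def2-SVP to ωB97M-V/def2-TZVP moves the hydroxymethyl member's barrier by +4.1 kcal/mol and the chloro member's by +4.8 kcal/mol; taken as the chloro member's barrier less the hydroxymethyl member's, the gap is +0.7 kcal/mol at B3LYP-D3(BJ)/def2-SVP and +1.4 kcal/mol at ωB97M-V/def2-TZVP, a move of 0.7 kcal/mol.

Taking the counted pairs of the class together, 533 pairs of 315 reactions, a gap moves by 0.6 kcal/mol in the median where a barrier moves by 4.6 kcal/mol (sizes alone), and by 1.4 kcal/mol or less in eight pairs of ten; where the gap is called at B3LYP-D3(BJ)/def2-SVP, in 344 pairs, the order holds at ωB97M-V/def2-TZVP in 251, turns in 14 and is too close to call in 79; this pair is one of those counted.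

Turning to a further pair of the class, the gap at B3LYP-D3(BJ)/def2-SVP carries over to ωB97M-V/def2-TZVP as it is, within 1.4 kcal/mol in eight cases of ten; against a gap's 0.6 kcal/mol, a barrier's own median move is 4.6 kcal/mol: twice as much or more; these numbers are on the change of level alone, not on how true either level is.

With 0.7 kcal/mol, the move of this pair's gap lies within the allowance of 1.4 kcal/mol; too close to call at B3LYP-D3(BJ)/def2-SVP, the pair's order is called at ωB97M-V/def2-TZVP: the hydroxymethyl member has the lower barrier.

How often such an estimate holds was counted on some computed cases of the class; for further cases it may hold less often.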